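How high is the barrier for this step, and which of the numbers I see quoted is the barrier?

Start with what the drawing shows: `Clc1ccc(-c2cccc([C:6]3=[CH:3][C:1](=[O:8])[C:4](=[O:7])[O:5]3)c2)cc1>>Clc1ccc(-c2cccc([C:6]([CH:3]=[C:1]=[O:8])=[O:5])c2)cc1.[C-:4]#[O+:7]`. The ring on the left has five members. C4 carries the carbonyl oxygen O7 and sits between O5 and C1. C1 carries the carbonyl oxygen O8 and is joined to C3, while C6 carries O5 and an aryl group that ends in a chlorine-bearing ring. Two bonds break, O5-C4 and C4-C1, so C4 leaves with O7 as carbon monoxide. C6 keeps O5 as a ketone oxygen, C3-C6 drops from a double to a single bond, and C3, C1 and O8 make up the ketene.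

The step drawn here, read from left to right, is a loss of carbon monoxide from a furan-2,3-dione to an alpha-oxoketene.

The forecaster reasoned that a strong triple bond to O7 would help C4 to leave. The forecaster thought that two sigma bonds breaking in one step would still call for a thermal push. The forecaster judged that the reaction would trade two sigma bonds for one triple bond plus a ketene, and it expected that trade to be uphill in bare electronic energy.

Now we need numbers, and every number needs a convention. What follows is electronic energy at ωB97M-V/def2-TZVP on geometries from B3LYP-D3(BJ)/def2-SVP in the gas phase wherever nothing else is named, with each barrier counted from the reactant at its lowest located minimum.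

Take the bare electronic energy as the starting point. In the calculation the step shows a 28.2 kcal/mol barrier in electronic energy above the reactant at its lowest located minimum at ωB97M-V/def2-TZVP//B3LYP-D3(BJ)/def2-SVP in the gas phase. The blind forecast of 30.0 kcal/mol for the barrier in electronic energy above the reactant at its lowest located minimum at ωB97M-V/def2-TZVP//B3LYP-D3(BJ)/def2-SVP in the gas phase came out 1.8 kcal/mol too high, which counts as a hit.

Now move through the kinds of energy, one at a time. Zero-point energy is the vibrational energy that a molecule keeps even at absolute zero. With that term included, the step has a 25.4 kcal/mol barrier in electronic energy with zero-point energy above the reactant at its lowest located minimum at ωB97M-V/def2-TZVP//B3LYP-D3(BJ)/def2-SVP in the gas phase. Next comes enthalpy, with a 26.1 kcal/mol barrier in enthalpy above the reactant at its lowest located minimum at ωB97M-V/def2-TZVP//B3LYP-D3(BJ)/def2-SVP in the gas phase. Free energy brings us to a 23.7 kcal/mol barrier in free energy (harmonic, 1 atm) above the reactant at its lowest located minimum at ωB97M-V/def2-TZVP//B3LYP-D3(BJ)/def2-SVP in the gas phase. The treatment of the low modes gives a 24.3 kcal/mol barrier in free energy (low modes after Grimme, 1 atm) above the reactant at its lowest located minimum at ωB97M-V/def2-TZVP//B3LYP-D3(BJ)/def2-SVP in the gas phase. A change of standard state gives a 23.7 kcal/mol barrier in free energy (harmonic, 1 M) above the reactant at its lowest located minimum at ωB97M-V/def2-TZVP//B3LYP-D3(BJ)/def2-SVP in the gas phase. Both changes at once give a 24.3 kcal/mol barrier in free energy (low modes after Grimme, 1 M) above the reactant at its lowest located minimum at ωB97M-V/def2-TZVP//B3LYP-D3(BJ)/def2-SVP in the gas phase.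

Now keep the geometries and change the method. Keeping the structures of the saddle point and of the minima on both sides as B3LYP-D3(BJ)/def2-SVP gave them, the barrier in electronic energy above the reactant at its lowest located minimum in the gas phase is 28.5 kcal/mol at B3LYP-D3(BJ)/def2-SVP, 31.0 kcal/mol at M06-2X/6-31G(d), 29.4 kcal/mol at ωB97X-D/6-311+G(d,p) and 28.2 kcal/mol at ωB97M-V/def2-TZVP. Set against the geometry's own level, going from B3LYP-D3(BJ)/def2-SVP to M06-2X/6-31G(d)//B3LYP-D3(BJ)/def2-SVP, in electronic energy in the gas phase, raises the barrier, counted from the reactant at its lowest located minimum, by 2.5 kcal/mol. Next, going from B3LYP-D3(BJ)/def2-SVP to ωB97X-D/6-311+G(d,p)//B3LYP-D3(BJ)/def2-SVP, in electronic energy in the gas phase, moves the barrier, counted from the reactant at its lowest located minimum, by 0.9 kcal/mol, which counts as about the same.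

Continuum solvent comes last, one solvent at a time. Going from the gas phase to a conductor-like polarizable continuum model of toluene at B3LYP-D3(BJ)/def2-SVP, in electronic energy, raises the barrier, counted from the reactant at its lowest located minimum, by 1.8 kcal/mol, and going from the gas phase to the SMD (solvation model based on density) continuum model of toluene at B3LYP-D3(BJ)/def2-SVP, in electronic energy, raises the barrier, counted from the reactant at its lowest located minimum, by 3.0 kcal/mol. Then the second solvent. Going from the gas phase to a conductor-like polarizable continuum model of acetonitrile at B3LYP-D3(BJ)/def2-SVP, in electronic energy, raises the barrier, counted from the reactant at its lowest located minimum, by 3.4 kcal/mol, and going from the gas phase to the SMD (solvation model based on density) continuum model of acetonitrile at B3LYP-D3(BJ)/def2-SVP, in electronic energy, raises the barrier, counted from the reactant at its lowest located minimum, by 4.6 kcal/mol.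

That leaves the question of where the step leads. The step has a 19.2 kcal/mol reaction energy in electronic energy between the minima at the two ends of the path at B3LYP-D3(BJ)/def2-SVP in the gas phase. It has a 12.4 kcal/mol reaction energy in electronic energy between the minima at the two ends of the path at ωB97M-V/def2-TZVP//B3LYP-D3(BJ)/def2-SVP in the gas phase. It also has a 14.3 kcal/mol reaction energy in electronic energy between the separate, relaxed molecules of the two sides at ωB97M-V/def2-TZVP//B3LYP-D3(BJ)/def2-SVP in the gas phase. The blind forecast of 7.0 kcal/mol for the reaction energy in electronic energy between the separate, relaxed molecules of the two sides at ωB97M-V/def2-TZVP//B3LYP-D3(BJ)/def2-SVP in the gas phase came out 7.3 kcal/mol too low.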